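`[RhH2+:6]<-1<-2(<-[OH]C)(<-[P:4](c3ccccc3)(CCC[P:1]1(c1ccccc1)c1ccccc1)c1ccccc1)<-[CH2:5]=[CH:2]2c1nc2c(cc(OC)cc2)n1OCC=C>>[RhH+:6]<-1(<-[OH]C)(<-[P:1](CCC[P:4]1(c1ccccc1)c1ccccc1)(c1ccccc1)c1ccccc1)[C@@H:2](c1nc2ccc(OC)cc2n1OCC=C)[CH3:5]`

You asked where H6 goes, and the walk to it starts at the far end of this structure. The allyl chain hangs from an oxygen, that oxygen hangs from a nitrogen of the benzimidazole, and the benzene half of that ring system carries a methoxy group. From the carbon between the two ring nitrogens we step to C2, then to C5, and arrive at Rh6. Arrows in the drawing mark atoms through which ligands lend electrons to the metal, and arrows from neighbouring carbons stand together for one side-on hold. At the start Rh6 carries bis(diphenylphosphino)propane and methanol; the system bears a single positive charge overall, and no counterion was included. Beside these sit H6 and a second hydrogen, which stays on the metal through the step. What happens here is a hydride shift from a cationic rhodium dihydride to the end carbon of a bound alkene. For shapes and energies we turn to calculation. OrbMol v2 (a neural network potential) provided both geometries and energies. C5-H6 forms, and Rh6-H6 and Rh6-C5 pass into an agostic contact.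

Does the end form really leave H6 free of the metal? At the end H6 and C5 are held by Rh6 in an agostic contact, which the drawing leaves out. Must the alkene turn before H6 can reach C5? The alkene starts lined up with the bond from Rh6 to H6, so no turn is in the barrier. How many ligand arrangements were tried? One arrangement of the ligands was computed.

Now follow the atoms along the path. Rh6-H6 is 1.57 Å in the first minimum, 1.62 Å at the saddle and 1.87 Å in the second minimum. Rh6-C5 moves from 2.27 Å in the first minimum to 2.26 Å at the saddle point and to 2.34 Å in the second minimum. C2-C5 moves from 1.38 Å through 1.42 Å in the transition state to 1.49 Å, and at the saddle point Rh6-C2 is 2.20 Å, in the second minimum 2.09 Å. At the saddle point Rh6-P1 is 2.34 Å; it is 2.38 Å in the first minimum and 2.24 Å in the second minimum; Rh6-P4 runs from 2.27 Å in the first minimum to 2.30 Å in the transition state and to 2.36 Å in the second minimum. How long is the new bond? In the second minimum C5-H6 is 1.18 Å; no length is given for C5-H6 at the saddle, where the method is less sure.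

Last come the energies. OrbMol v2 was fitted to ωB97M-V/def2-TZVPD; a small network trained at this level on similar steps corrected its electronic energies. Zero-point energy is missing from the electronic energies, and a hydrogen moves in this step. Energies are gas-phase electronic energy, measured from the starting form. On its way to C5, H6 crosses a 1.7 kcal/mol barrier. The path was traced from one starting conformer. The second minimum faces a return barrier of 6.8 kcal/mol. Counted from the start, the final form is 5.1 kcal/mol lower. One barrier of the step, forward or back, lies near the method's error.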